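`[O:9]=[CH2:5].[H]/N=[CH:7]\[CH2:1]/C(C)=N/[H]`

How high is the barrier for the step in which C5 bonds to C1 and O9 bonds to C7 while C1-C7 breaks, and what does its transition state look like?

On seeing the structures the forecaster thought of an insertion: the carbon-oxygen double bond would slip into the C1-C7 single bond, with all four atoms held in one ring. The forecaster reasoned that a ring of this kind would suit orbital overlap poorly and that this alone should make the step costly. The forecaster expected some relief from the substituents. As C1-C7 stretched, C1 should take on carbanion character that the neighbouring carbon-nitrogen double bond could spread out. That would make C1 a reasonable nucleophile toward C5. C7 should turn electrophilic as it lost C1, and the lone pair on its nitrogen should ease the positive character there. O9 would then attack C7. The forecaster judged that even this help would leave an insertion into a carbon-carbon bond expensive. The forecaster reasoned that bond breaking and bond making should balance in energy, so the transition state should be central. The forecaster pictured C1-C7 stretched and C5-C1 somewhat longer still.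

Now the calculation, starting from the drawn atoms. Partner A is `[H]/N=[CH:7]\[CH2:1]/C(C)=N/[H]`, which bears C1 and C7, and partner B is `[CH2:5]=[O:9]`, which bears C5 and O9. C7 carries an imine nitrogen, and C1 stands between C7 and the carbon that bears the methyl group and the second imine nitrogen. In the drawn product, C1-C7 breaks, C5-C1 forms, C7-O9 forms and C5-O9 drops to a single bond.

Lengths come first. The bond that breaks starts from C1-C7 measuring 1.51 Å at the reactant end of the path, and the saddle point has C1-C7 measuring 2.21 Å at the transition state. The forecast of 2.05 Å for C1-C7 was 0.16 Å too short. In the new carbon-carbon bond we meet C5-C1 measuring 1.53 Å at the product end of the path, and the saddle point has C5-C1 measuring 2.19 Å at the transition state. The forecast of 2.15 Å for C5-C1 was 0.04 Å too short, which counts as a hit. The new carbon-oxygen bond shows C7-O9 measuring 1.88 Å and then C7-O9 measuring 1.36 Å at the product end of the path.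

One measure remains for the bonds themselves: charges are IAO charges and bond orders are Wiberg bond orders in the IAO basis, at B3LYP-D3(BJ)/def2-SVP. The drawn double bond between C5 and O9 carries a bond order of 1.42 for C5-O9 at the transition state. C5-C1 stands at 33% of its change in bond order, and C7-O9 stands at 32% of its change in bond order. C1-C7 stands at 68% of its change in bond order. On average the three forming and breaking bonds stand at 44% of their change in bond order, and the saddle point has a synchronicity of 0.73 at the transition state. The blind forecast that the transition state would be central holds: the saddle point is central. The path runs in one stage.

Between the two molecules, partner A has given up 0.09 e of charge at the transition state, and partner B has taken up 0.09 e of charge at the transition state. The frontier orbitals offer one further view of the pair: the gap from the HOMO of partner B to the LUMO of partner A at B3LYP-D3(BJ)/def2-SVP, 6.9 eV, is larger than the gap from the HOMO of partner A to the LUMO of partner B at B3LYP-D3(BJ)/def2-SVP, 5.8 eV.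

Now the energy. Unless something else is named, an energy here is an electronic energy at ωB97M-V/def2-TZVP on geometries from B3LYP-D3(BJ)/def2-SVP in the gas phase, and a barrier is counted from the separated molecules. Bending the two partners into their saddle-point shapes has a price, and the electronic distortion energy of partner B at B3LYP-D3(BJ)/def2-SVP in the gas phase, 7.4 kcal/mol, is smaller than that of partner A, 69.2 kcal/mol. The 69.2 kcal/mol of electronic energy to distort partner A, the 7.4 kcal/mol of electronic energy to distort partner B and the electronic interaction energy of -0.3 kcal/mol between them add up to the barrier of 76.3 kcal/mol in electronic energy above the separated molecules at B3LYP-D3(BJ)/def2-SVP in the gas phase. For the height of the step, the calculation gives a barrier of 81.7 kcal/mol in electronic energy above the separated molecules at ωB97M-V/def2-TZVP//B3LYP-D3(BJ)/def2-SVP in the gas phase. The blind forecast of 58.0 kcal/mol for the barrier in electronic energy above the separated molecules at ωB97M-V/def2-TZVP//B3LYP-D3(BJ)/def2-SVP in the gas phase was 23.7 kcal/mol too low.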